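The bonds to be made and broken are read off the labelled atoms of the reaction as drawn, `CO[CH:5]=[C:4]=O.CC(C)[C:6](C)=[C:7]=O>>CO[C@H:5]1[C:4](=O)[C@@:6](C)(C(C)C)[C:7]1=O`.

As drawn, from left to right, this step is a [2+2] cycloaddition of two ketenes to a cyclobutane-1,3-dione.

One reactant, `CO[CH:5]=[C:4]=O`, is methoxyketene: its terminal carbon C5 carries a methoxy group and a hydrogen atom, and its double bond runs to C4, the central ketene carbon, which holds a carbonyl oxygen. The other reactant, `CC(C)[C:6](C)=[C:7]=O`, is a ketene whose terminal carbon C6 carries a methyl group and an isopropyl group; its double bond runs to the central carbon C7, which holds its own carbonyl oxygen. Two new carbon-carbon single bonds appear on the product side. C5-C7 forms between the methoxy-bearing carbon of one ketene and the central carbon of the other. C4-C6 forms between the central carbon of methoxyketene and the terminal carbon of its partner. The C5-C4 double bond drops to a single bond, and the C6-C7 double bond drops to a single bond. The product, `CO[C@H:5]1[C:4](=O)[C@@:6](C)(C(C)C)[C:7]1=O`, is one molecule containing a four-membered carbocycle. Its carbonyl carbons C4 and C7 stand opposite each other in the ring, with C5 and C6 at the remaining corners. C5 and C6 are stereocentres as drawn, each with a defined configuration, and neither reactant contains a stereocentre.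

The geometries, the harmonic frequencies and the energies all come from one level, B3LYP-D3(BJ)/def2-SVP in the gas phase; throughout this class two molecules become one; for both reaction energies the reactant side's energy is taken off the product side's: a difference between the separate, relaxed molecules of the two sides; free energies are for ideal gases at 298.15 K, each species at 1 atm.

For this step the calculation gives a reaction energy of -37.0 kcal/mol in electronic energy and of -19.0 kcal/mol in free energy: its correction is +18.0 kcal/mol.

+15.3 kcal/mol is the entropy term by itself: two freely moving molecules have become one, which trades translation and rotation for vibration; zero-point energy and thermal enthalpy make up the other +2.7 kcal/mol of the correction.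

Across all classes, over 22,021 computed steps in which two molecules become one (none larger than 28 non-hydrogen atoms), +18.1 kcal/mol is the median correction, and from +16.1 kcal/mol to +19.7 kcal/mol lie four in five; so a step of no known class is estimated by its electronic reaction energy plus 18.1 kcal/mol, with 2.0 kcal/mol as the margin. The margin is too narrow for some kinds of joining, though, whose correction is only about 15 kcal/mol.

The 52 steps counted for this class have their median correction at +16.6 kcal/mol, and four in five of the corrections lie between +15.8 kcal/mol and +17.3 kcal/mol; this step's own correction lies over that range.

For a further step of the class: add 16.6 kcal/mol to its electronic reaction energy to obtain the one in free energy; margin 0.8 kcal/mol (how far that range reaches from its median); the margins told here describe the correction's spread, not the reaction energy's accuracy.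

This step by the coarser rule: -18.9 kcal/mol, against -19.0 kcal/mol from the calculation, a gap of 0.1 kcal/mol, inside that rule's margin of 2.0 kcal/mol.

The class's rule yields -37.0 kcal/mol plus 16.6 kcal/mol, that is -20.4 kcal/mol, and leaves 1.4 kcal/mol to the computed -19.0 kcal/mol: outside the class's margin of 0.8 kcal/mol; the nearer estimate is the coarser one.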